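Which bonds have to be made and broken, and between which labelled atoms, can be read from `CCOc1cccc([C:10]2=[CH:6][C:9](=[O:5])[C:8](=[O:7])[O:4]2)c1>>CCOc1cccc([C:10]([CH:6]=[C:9]=[O:5])=[O:4])c1.[C-:8]#[O+:7]`. As drawn, from left to right, this step is a loss of carbon monoxide from a furan-2,3-dione to an alpha-oxoketene.

Two bonds break: O4-C8 and C8-C9. No pair of atoms that stands unbonded in the reactant is bonded in a product, and the new double bonds lie between atoms that were already joined.

The reactant is a five-membered ring of four carbon atoms and one oxygen atom, carrying a phenyl group with an ethoxy group in the meta position. In this ring O4 joins C10 and C8, C8 joins C9, and C9 joins C6, while C6 and C10 share the ring's carbon-carbon double bond. C8 bears O7 and C9 bears O5, which places two carbonyl groups on neighbouring ring carbons. C10 carries the aryl group, and C6 carries the ring's one hydrogen.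

One product is an open chain. Its C10 is a ketone carbon with the aryl group and O4, and its C6 links that carbon to C9, the central carbon of the ketene unit, which ends in O5. Here O4-C10 rises to a double bond, C9-C6 rises to a double bond, and C6-C10 drops to a single bond. The other product is carbon monoxide, made of C8 and O7 alone. C8-O7, a double bond in the reactant, is drawn as a triple bond there, with a formal negative charge on C8 and a formal positive charge on O7.

A reaction energy is the difference between the separate, relaxed molecules of the two sides; the energies are electronic, in the gas phase; both levels are run on one set of geometries, from B3LYP-D3(BJ)/def2-SVP. At B3LYP/def2-SVP this step's reaction energy is 21.3 kcal/mol; at B3LYP-D3(BJ)/def2-SVP it is 23.8 kcal/mol: the reaction energy shifts by +2.5 kcal/mol. For this class (350 counted steps), the shift has its median at +3.0 kcal/mol; +2.6 kcal/mol to +3.2 kcal/mol holds eight of ten; this step, one of those counted, lies under that span. For a further step of this class, the class's rule gives its reaction energy at B3LYP-D3(BJ)/def2-SVP as the one at B3LYP/def2-SVP plus 3.0 kcal/mol, allowing 0.4 kcal/mol (how far the span above reaches from its median); what the margin covers is the shift's spread among the counted steps, not the error of either level. Applied to this step, the rule turns 21.3 kcal/mol into 24.3 kcal/mol (plus 3.0 kcal/mol); at B3LYP-D3(BJ)/def2-SVP the calculation gives 23.8 kcal/mol, 0.5 kcal/mol away, outside the margin. On the same geometries the more reliable ωB97M-V/def2-TZVP gives this step a reaction energy of +16.0 kcal/mol.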